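`[H]/N=C1/C[O:2][CH2:5][O:3]1`

The reacting carbon C5 is a methylene carbon held between two ring oxygens: O2, whose other neighbour is a second methylene carbon, and O3, whose other neighbour is the carbon of an imine group: `[H]/N=C1/C[O:2][CH2:5][O:3]1>>[H][H].[H]/N=C1/C[O+:2]=[C-:5][O:3]1`. The class of this step gathers steps that start from one molecule, drawn from two public data sets and recomputed at one level, in each of which, as here, a hydrogen-hydrogen bond forms, two carbon-hydrogen bonds break and a carbon-oxygen single bond becomes a double bond. In the steps of one class the same bonds change and the same ones share an atom; the members have at most 8 non-hydrogen atoms. The reactant is a neutral five-membered ring of two oxygens and three carbons; its imine carbon carries a double bond to a nitrogen outside the ring, and that nitrogen bears one hydrogen. H5a and H5b are the two hydrogens on C5. C5-H5a and C5-H5b break, and H5a-H5b forms. One product is molecular hydrogen, made of those two atoms. O2-C5 rises to a double bond. At the saddle point C5, H5a and H5b make up a three-membered ring, with O2 and O3 outside it. The other product is new at C5 and O2: C5 bears no hydrogen and a formal negative charge, O2 a formal positive charge. The two charges stand on neighbouring atoms, and the molecule as a whole is neutral. B3LYP-D3(BJ)/def2-SVP, gas phase, for energies, geometries and harmonic frequencies alike; in this class one molecule passes through the saddle point, and both barriers count from the minimum at the reactant end of the path. No vibration is ever at rest; what all of them keep at absolute zero is the zero-point energy, and its change enters the barrier. In electronic energy the barrier is 82.7 kcal/mol, with zero-point energy 76.4 kcal/mol: this step's correction comes to -6.3 kcal/mol. Four in five of 64 counted steps of the class show a correction from -7.0 kcal/mol to -6.3 kcal/mol, median -6.6 kcal/mol; this step's correction lies at the upper end of that range. The rule to carry over: electronic barrier less 6.6 kcal/mol gives the barrier with zero-point energy, within 0.4 kcal/mol for at least four in five counted steps. For this step the median correction gives 76.1 kcal/mol, the computed barrier 76.4 kcal/mol: a gap of 0.3 kcal/mol, inside the margin.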